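The structures in `c1(cc(F)c[n:3]c1)C1CCN(CC1)C(=O)CCC(F)(F)F.[Br:4][CH2:6]C=C>>FC(F)(CCC(=O)N1CCC(c2cc(c[n+:3]([CH2:6]C=C)c2)F)CC1)F.[Br-:4]` place N3 in a six-membered ring that also bears a fluorine atom and a piperidine ring, neither of them on a carbon bonded to N3. The piperidine nitrogen carries an amide with a trifluoromethyl group. C6 is a methylene carbon that bears Br4 and a vinyl group. N3-C6 forms and C6-Br4 breaks, which leaves a ring cation and a bromide anion.

As drawn, the step is an SN2 attack on an alkyl halide by a pyridine-type nitrogen.

The forecaster reasoned that two neutral molecules would become a pair of ions here. It expected only the mutual attraction of the ions to offset the cost of separating charge. From this the transition state should come fairly late, with a high barrier. The forecaster expected the fluorine to make N3 a weaker nucleophile and to raise the barrier. It expected the vinyl group to lower the barrier slightly. The forecaster assumed that joining two molecules into one would add an entropy cost to the electronic barrier. It expected a late transition state to stretch C6-Br4 beyond its normal length. The forecaster thought that allylic stabilization would leave N3-C6 clearly longer than a finished bond.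

For comparison, the calculation gives C6-Br4 at 1.96 Å at the path's start and N3-C6 at 1.48 Å at the path's product end. The two reacting bonds come to N3-C6 at 1.90 Å and C6-Br4 at 2.61 Å at the saddle point. The guess of 2.08 Å for N3-C6 was 0.18 Å too long. On the breaking bond, the guess of 2.50 Å for C6-Br4 turned out 0.11 Å too short.

GFN2-xTB gave both the charges and the Wiberg bond orders. The optimised structure shows an N3-C6 bond order of 0.40 in the transition structure and a C6-Br4 bond order of 0.39. Which partner gives electrons? The substrate has given up charge at the saddle point, and the allyl bromide has taken up charge at the transition state.

How high is the step? Behind both energies and geometries stands a neural network potential named OrbMol v2. Energies are gas-phase free energy (1 atm, 298 K, low modes treated after Grimme), counted from the separated molecules, where nothing else is named. The step has a barrier that comes to 41.4 kcal/mol. The blind guess of 31.0 kcal/mol for the barrier was 10.4 kcal/mol too low. The path was traced from a single starting conformer. The potential stands in for ωB97M-V with def2-TZVPD.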